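A: On seeing `c1c(-c2noc(n2)C(=O)[c:6]2cc(OC)c(OC)[c:8](OC)[cH:2]2)ccc(c1)OC.[CH3:9]>>c1c(-c2nc(C([C:6]3[C@H:2]([C:8](=C(OC)C(OC)=C3)OC)[CH3:9])=O)on2)ccc(c1)OC`, the forecaster thought that the price of the step should be the lost aromatic character of the trimethoxyphenyl ring, paid against a new carbon-carbon bond and a spread-out unpaired electron.

B: What happens here is an addition of a small carbon radical to a carbon of a six-membered aromatic ring. What stands around C2 in the drawing?

A: C2 carries a hydrogen and is bonded to C6 and C8. C6 bears the ketone carbon, which links to the oxadiazole ring, and C8 bears a methoxy group. The forecaster reasoned that attack at C2 should put spin density on C6. It expected that spin to spread into the carbonyl group and on toward the oxadiazole ring, giving a markedly stabilised radical, but it was mistaken about the oxadiazole: resonance carries the spin to the carbonyl oxygen, not into that cross-conjugated ring.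

B: And the methyl radical itself?

A: The forecaster judged it mildly nucleophilic. It reasoned that the acyl-oxadiazole unit should therefore favour attack through polar effects. Both factors were expected to lower the barrier.

B: Anything pulling the other way?

A: The forecaster thought the methoxy group on C8 should be mildly unfavourable, since that group should donate electrons into the ring. It also reasoned that the disruption of the ring should keep the barrier from falling much further.

B: And the forming bond?

A: The forecaster expected C2-C9 to be long at the saddle point because the step should be exothermic.

B: What does the calculation say?

A: The measure is gas-phase electronic energy, from the separate molecules. Both geometries and energies were produced by OrbMol v2, a neural network potential.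

B: How high does the barrier lie?

A: The calculation shows a barrier of 4.8 kcal/mol. The blind guess of 6.0 kcal/mol for the barrier was 1.2 kcal/mol too high. A single starting conformer stands behind the barrier.

B: And the two sides of the step?

A: The step comes with a reaction energy of -25.6 kcal/mol, between the isolated, relaxed molecules of the two sides.

B: How do the ring bonds at C2 look in the three structures?

A: The reactant has C6-C2 at 1.39 Å at the path's start and C2-C8 measuring 1.39 Å at the start of the path. The transition state has C6-C2 measuring 1.41 Å in the transition structure and C2-C8 measuring 1.41 Å in the transition structure. The product has C6-C2 measuring 1.50 Å at the path's product end and C2-C8 measuring 1.50 Å at the end of the path.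

B: And the new bond?

A: The optimised product has C2-C9 at 1.55 Å in the path's last minimum. The saddle point shows C2-C9 at 2.28 Å at the saddle point. The forecast of 2.31 Å for C2-C9 ended up 0.03 Å too long. The potential imitates ωB97M-V/def2-TZVPD. To agree with DFT on similar steps, the energy of the separated reactants was raised by four tenths of a kcal/mol.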